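`C[C:1]#[N+:2][O-:7].C[C:6](C)=[N:8]C(F)(F)F`

The bonds to be made and broken run between the labelled atoms C1, N2, O7, C6 and N8 of `C[C:1]#[N+:2][O-:7].C[C:6](C)=[N:8]C(F)(F)F>>C[C:1]1=[N:2][O:7][C:6](C)(C)[N:8]1C(F)(F)F`: which are they? As drawn, from left to right, this step is a 1,3-dipolar cycloaddition of a nitrile oxide to an imine.

What are the two molecules on the left? The first, `C[C:1]#[N+:2][O-:7]`, is the nitrile oxide: C1 carries a methyl group and a triple bond to N2, N2 carries a formal positive charge and is bonded to O7, and O7 carries a formal negative charge. The second, `C[C:6](C)=[N:8]C(F)(F)F`, is the imine: C6 carries two methyl groups and a double bond to N8, and N8 carries a trifluoromethyl group.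

What stands on the right? One molecule, `C[C:1]1=[N:2][O:7][C:6](C)(C)[N:8]1C(F)(F)F`, with a ring of five atoms in the order C1, N2, O7, C6, N8 and no formal charges.

Which bonds are new? Two bonds form: C1-N8 and O7-C6. Each joins an end of the nitrile oxide to an end of the imine.

Which bonds are gone? As drawn, no pair of bonded atoms comes apart. C1-N2 goes from a triple to a double bond, and N8-C6 drops to a single bond.

By reaction energy is meant the difference between the separate, relaxed molecules of the two sides; all energies are electronic energies in the gas phase; both levels are run on one set of geometries, from B3LYP-D3(BJ)/def2-SVP. This step's reaction energy is -40.9 kcal/mol at B3LYP-D3(BJ)/def2-SVP and -44.9 kcal/mol at ωB97M-V/def2-TZVP: the reaction energy shifts by -4.0 kcal/mol. Among the 74 steps counted for this class, the same change of level shifts the reaction energy by -4.7 kcal/mol in the median, by -6.1 kcal/mol to -3.9 kcal/mol in eight of ten; this step is among those counted and lies inside that span. For a further step of this class, the class's rule gives that step's reaction energy at ωB97M-V/def2-TZVP as the one at B3LYP-D3(BJ)/def2-SVP less 4.7 kcal/mol, give or take 1.4 kcal/mol, as far as that span reaches from the median; what the margin covers is the shift's spread among the counted steps, not the error of either level. On this step: -40.9 kcal/mol less 4.7 kcal/mol gives -45.6 kcal/mol; the calculation at ωB97M-V/def2-TZVP has -44.9 kcal/mol, a gap of 0.7 kcal/mol, inside the margin.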